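What is the barrier of this step, and how does the number quoted for one saddle point vary with the kind of energy and the level of theory?

In the reaction `Clc1ccc([N:5]=[N+:3]=[N-:9])cc1.C[C:6]#[C:2]C1OCCO1>>C[c:6]1[n:9][n:3][n:5](-c2ccc(Cl)cc2)[c:2]1C1OCCO1`, N5 of the azide carries the para-chlorophenyl ring, and N3 stands between N5 and the terminal N9. In the alkyne, C6 carries a methyl group and C2 carries the five-membered dioxolane ring, joined through its acetal carbon. As drawn, from left to right, this step is a 1,3-dipolar cycloaddition of an azide to an alkyne. Two bonds form, N5-C2 and N9-C6, and these close a ring through N3.

From the structures, the forecaster reasoned that neither the methyl group nor the acetal ring would act as a strong donor or acceptor. The forecaster concluded that the alkyne would be unpolarized and would rely on the intrinsic reactivity of an azide toward a disubstituted triple bond. The forecaster thought the acetal ring at C2 and the bending of the alkyne would add to the cost. The forecaster expected the step to run downhill because a triple bond and the azide system would be traded for a ring with two new sigma bonds.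

For the numbers from here on, unless something else is named, barriers are counted from the complex of the two partners and given in electronic energy, in the gas phase, at ωB97M-V/def2-TZVP//B3LYP-D3(BJ)/def2-SVP. The step has a barrier that comes to 22.7 kcal/mol above the complex of the two partners, in electronic energy at ωB97M-V/def2-TZVP//B3LYP-D3(BJ)/def2-SVP in the gas phase. Concerning the height of this climb, the blind forecast of 25.0 kcal/mol for the barrier in electronic energy above the complex of the two partners at ωB97M-V/def2-TZVP//B3LYP-D3(BJ)/def2-SVP in the gas phase lies 2.3 kcal/mol over the calculated value.

The kinds of energy can now be taken in turn. Zero-point energy comes in next, with a barrier that comes to 23.0 kcal/mol above the complex of the two partners, in electronic energy with zero-point energy at ωB97M-V/def2-TZVP//B3LYP-D3(BJ)/def2-SVP in the gas phase. Enthalpy then gives a barrier that comes to 21.9 kcal/mol above the complex of the two partners, in enthalpy at ωB97M-V/def2-TZVP//B3LYP-D3(BJ)/def2-SVP in the gas phase. The harmonic treatment of free energy brings a barrier that comes to 26.9 kcal/mol above the complex of the two partners, in free energy (harmonic, 1 atm) at ωB97M-V/def2-TZVP//B3LYP-D3(BJ)/def2-SVP in the gas phase. A change of standard state then gives a barrier that comes to 26.9 kcal/mol above the complex of the two partners, in free energy (harmonic, 1 M) at ωB97M-V/def2-TZVP//B3LYP-D3(BJ)/def2-SVP in the gas phase.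

The treatment of low modes after Grimme gives each vibration an entropy between that of a harmonic oscillator and that of a free rotor, closer to the rotor the softer the vibration, while zero-point energy and enthalpy stay harmonic. With this treatment the step shows a barrier that comes to 25.0 kcal/mol above the complex of the two partners, in free energy (low modes after Grimme, 1 atm) at ωB97M-V/def2-TZVP//B3LYP-D3(BJ)/def2-SVP in the gas phase. The change of standard state, repeated here, gives a barrier that comes to 25.0 kcal/mol above the complex of the two partners, in free energy (low modes after Grimme, 1 M) at ωB97M-V/def2-TZVP//B3LYP-D3(BJ)/def2-SVP in the gas phase.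

The geometries can also stay fixed while the method changes. One set of structures, the saddle point and the minima on both sides as optimised at B3LYP-D3(BJ)/def2-SVP, gives a barrier in electronic energy above the complex of the two partners in the gas phase of 18.5 kcal/mol at B3LYP-D3(BJ)/def2-SVP, 19.6 kcal/mol at B3LYP/6-31G(d), 21.6 kcal/mol at M06-2X/6-31G(d), 22.1 kcal/mol at ωB97X-D/def2-SVP and 22.7 kcal/mol at ωB97M-V/def2-TZVP. Taken pair by pair, set against B3LYP-D3(BJ)/def2-SVP, B3LYP/6-31G(d)//B3LYP-D3(BJ)/def2-SVP raises the barrier, counted from the complex of the two partners, by 1.1 kcal/mol; both barriers are in electronic energy in the gas phase. Next, set against B3LYP-D3(BJ)/def2-SVP, M06-2X/6-31G(d)//B3LYP-D3(BJ)/def2-SVP raises the barrier, counted from the complex of the two partners, by 3.1 kcal/mol; both barriers are in electronic energy in the gas phase. Then, set against B3LYP-D3(BJ)/def2-SVP, ωB97X-D/def2-SVP//B3LYP-D3(BJ)/def2-SVP raises the barrier, counted from the complex of the two partners, by 3.6 kcal/mol; both barriers are in electronic energy in the gas phase.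

There remains the place where the step leads. The path ends with a reaction energy that comes to -68.2 kcal/mol between the minima at the two ends of the path, in electronic energy at ωB97M-V/def2-TZVP//B3LYP-D3(BJ)/def2-SVP in the gas phase. The same path shows a reaction energy that comes to -66.0 kcal/mol between the minima at the two ends of the path, in electronic energy at B3LYP-D3(BJ)/def2-SVP in the gas phase. The blind forecast of -70.0 kcal/mol for the reaction energy in electronic energy between the minima at the two ends of the path at ωB97M-V/def2-TZVP//B3LYP-D3(BJ)/def2-SVP in the gas phase lies 1.8 kcal/mol under the calculated value and counts as a hit.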